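What is the barrier of the step `O=[C:6]=[C:7](Cl)Cl.FC(F)[C:8]#[CH:1]>>O=[C:6]1[C:7](Cl)(Cl)[CH:1]=[C:8]1C(F)F`, and from where and at which level is that number quoted? Two bonds have to be made, C7-C1 and C6-C8, and none has to be broken outright. C7-C6, double in the ketene, drops to a single bond, and C8-C1, triple in the alkyne, becomes a double bond. In the drawn reactants C6 is bonded to the oxygen and to C7, C7 carries the two chlorines, C1 carries the hydrogen and C8 carries the difluoromethyl group. The product `O=C1C(C(F)F)=CC1(Cl)Cl` has a four-membered ring with all of these groups attached. The step drawn here, read from left to right, is a [2+2] cycloaddition of a ketene with an alkyne to a cyclobutenone.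

How high is the climb to the saddle point that links the two ends? Above what is it counted, the separated molecules or the complex that they form? And how far does the figure move when the same structures are taken to other levels?

For the energies that follow, unless the sentence names something else, read every energy as electronic energy at ωB97M-V/def2-TZVP on geometries from B3LYP-D3(BJ)/def2-SVP in the gas phase and every barrier as measured from the separated molecules. On this convention the calculation gives a 21.4 kcal/mol barrier above the separated molecules, in electronic energy at ωB97M-V/def2-TZVP//B3LYP-D3(BJ)/def2-SVP in the gas phase.

The reactant end of the path is a minimum of its own, the complex of the two partners. The same saddle point carries a 25.0 kcal/mol barrier above the complex of the two partners, in electronic energy at ωB97M-V/def2-TZVP//B3LYP-D3(BJ)/def2-SVP in the gas phase. How far apart do the two zeros lie on the level that produced the structures? Counted from the complex of the two partners the barrier in electronic energy at B3LYP-D3(BJ)/def2-SVP in the gas phase is 5.6 kcal/mol higher than counted from the separated molecules. Keep basis-set superposition in mind: with a double-zeta basis, partners that sit close use each other's basis functions, so the complex and the saddle point both come out a few kcal/mol too low relative to the separated molecules.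

Next comes the level of theory, the second thing that can change while the saddle point stays as it is. One set of structures, the saddle point and the minima on both sides as optimised at B3LYP-D3(BJ)/def2-SVP, gives a barrier in electronic energy above the separated molecules in the gas phase of 14.4 kcal/mol at B3LYP-D3(BJ)/def2-SVP, 19.1 kcal/mol at B3LYP/6-31G(d), 17.8 kcal/mol at B3LYP-D3(BJ)/def2-TZVP, 18.9 kcal/mol at ωB97X-D/def2-SVP and 21.4 kcal/mol at ωB97M-V/def2-TZVP.

Three shifts measure a level against the one that gave the geometries, and the opening one changes functional and basis set at once. Set against B3LYP-D3(BJ)/def2-SVP, B3LYP/6-31G(d)//B3LYP-D3(BJ)/def2-SVP raises the barrier, counted from the separated molecules, by 4.7 kcal/mol; both barriers are in electronic energy in the gas phase. The basis set alone changes in the next comparison. Set against B3LYP-D3(BJ)/def2-SVP, B3LYP-D3(BJ)/def2-TZVP//B3LYP-D3(BJ)/def2-SVP raises the barrier, counted from the separated molecules, by 3.4 kcal/mol; both barriers are in electronic energy in the gas phase. The functional alone changes in the last one. Set against B3LYP-D3(BJ)/def2-SVP, ωB97X-D/def2-SVP//B3LYP-D3(BJ)/def2-SVP raises the barrier, counted from the separated molecules, by 4.5 kcal/mol; both barriers are in electronic energy in the gas phase.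

Where does the step lead? The step shows a reaction energy of -52.3 kcal/mol between the minima at the two ends of the path, in electronic energy at B3LYP-D3(BJ)/def2-SVP in the gas phase. It also shows a reaction energy of -51.8 kcal/mol between the minima at the two ends of the path, in electronic energy at ωB97M-V/def2-TZVP//B3LYP-D3(BJ)/def2-SVP in the gas phase.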